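I start at the reactant end, with two separate molecules and every bond still as drawn. One is `C[C:8]#[N+:4][O-:5]`. It is a linear three-atom unit: C8 carries a methyl group and a triple bond to N4, N4 bears the positive formal charge, O5 the negative one. The other is `C[N:7](C)/[CH:9]=[CH:6]/C=O`. Here C9 and C6 share a double bond. C9 carries the dimethylamino nitrogen N7. C6 carries the aldehyde group.

Now the product, `C[C:8]1=[N:4][O:5][C@@H:6](C=O)[C@@H:9]1[N:7](C)C`. I read a five-membered ring out of it: C8, N4, O5, C6, C9. I compare the two sides bond by bond. C8-C9 forms. O5-C6 forms. C8-N4 drops to a double bond. C9-C6 drops to a single bond. N7 stays outside the ring, attached to C9 on both sides of the arrow. That is the whole bookkeeping. Two bonds form and none breaks.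

What is still open? I write the questions down and leave them unanswered for now. Where on the path does the transition state lie? How high is it? Do the two new bonds change as a pair, or one after the other?

I need conventions before I touch a number. For what follows, the charges are IAO charges and the bond orders are of Wiberg's kind, in the IAO basis. Also, energies are given in electronic energy at B3LYP-D3(BJ)/def2-SVP in the gas phase, unless something else is named, and a barrier is counted from the complex of the two partners.

I step onto the path near its reactant end. The things to look at are the two gaps that have to close, carbon to carbon and oxygen to carbon, and the energy there. The computed path shows that at 4% of the stretch of the path in which the bonds change the electronic energy at B3LYP-D3(BJ)/def2-SVP in the gas phase is 19.3 kcal/mol above the complex of the two partners, with C8-C9 at 2.44 Å (bond order 0.08), O5-C6 at 2.56 Å (0.04).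

Next I want the top. Where does it come? In the calculation, the transition state comes at 35% of the stretch of the path in which the bonds change. I look at the same two contacts again at that place: at 35% of the stretch of the path in which the bonds change the electronic energy at B3LYP-D3(BJ)/def2-SVP in the gas phase is 28.5 kcal/mol above the complex of the two partners, with C8-C9 at 2.01 Å (bond order 0.41), O5-C6 at 2.32 Å (0.22). The climb comes out as a 28.5 kcal/mol barrier in electronic energy above the complex of the two partners at B3LYP-D3(BJ)/def2-SVP in the gas phase. Single-point energies on the same geometries give a 29.9 kcal/mol barrier in electronic energy above the complex of the two partners at ωB97M-V/def2-TZVP//B3LYP-D3(BJ)/def2-SVP in the gas phase.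

That settles position and height. The question of sequence remains. I have two new bonds and one ring. Which one moves when? As for the sequence, along the path C8-C9 changes before O5-C6. I can pin each bond to a place on the path. For the carbon-carbon contact, C8-C9 reaches half of its change at 40% of the stretch of the path in which the bonds change. For the oxygen-carbon contact, O5-C6 reaches half of its change at 59% of that stretch.

One thing is left: the product end. I want to see where both ring bonds stand once the ring is closed, and where the energy stands against my zero. Close to the end of the stretch, at 99% of the stretch of the path in which the bonds change the electronic energy at B3LYP-D3(BJ)/def2-SVP in the gas phase is 4.0 kcal/mol below the complex of the two partners, with C8-C9 at 1.54 Å (bond order 0.94), O5-C6 at 1.55 Å (0.86).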